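Question: for the step `FC(F)(F)[C@H:6]([C@H:8](F)[CH:4]=[CH2:9])[CH:1]=[CH2:7]>>FC(F)(F)/[CH:6]=[CH:1]\[CH2:7][CH2:9]/[CH:4]=[CH:8]/F`, how high is the barrier, how long are the two bonds that form and break at the transition state, and where along the path does that transition state stand?

The forecaster could see the structures and the bonds that change; it could see no number of the calculation. As drawn, from left to right, this step is a Cope rearrangement.

The drawing shows what has to happen. C8-C6 breaks and C9-C7 forms. C4-C8 rises to a double bond and C6-C1 rises to a double bond; C9-C4 drops to a single bond and C1-C7 drops to a single bond. C8 carries a fluorine and C6 carries the trifluoromethyl group. In the product the fluorine stands on a trans alkene and the trifluoromethyl group on a cis alkene.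

The forecaster reasoned that fluorine on C8 should weaken C8-C6 in the reactant and should lower the barrier slightly. It expected both substituents to stabilise a carbon that loses its sigma bond and takes on partial radical or allylic character. The forecaster inferred from the cis alkene that the trifluoromethyl group should sit pseudoaxial in the chair and that this should cost energy. That cost was expected to offset the electronic lowering of the barrier. The forecaster argued that the same stabilisation should put the breaking bond further along, so C8-C6 should be longer at the transition state than C9-C7. The forecaster reasoned that turning two terminal alkenes into two internal substituted alkenes should release some energy, so the transition state should lie roughly midway along the path.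

Now the calculation. Unless something else is named, an energy here is an electronic energy at ωB97M-V/def2-TZVP on geometries from B3LYP-D3(BJ)/def2-SVP in the gas phase and a barrier is counted from the reactant at its lowest located minimum. The climb comes out as a 40.4 kcal/mol barrier above the reactant at its lowest located minimum, in electronic energy at ωB97M-V/def2-TZVP//B3LYP-D3(BJ)/def2-SVP in the gas phase. The blind forecast of 34.0 kcal/mol for the barrier in electronic energy above the reactant at its lowest located minimum at ωB97M-V/def2-TZVP//B3LYP-D3(BJ)/def2-SVP in the gas phase proved 6.4 kcal/mol too low. The step as a whole carries a 0.1 kcal/mol reaction energy between the reactant and the product, each at its lowest located minimum, in electronic energy at ωB97M-V/def2-TZVP//B3LYP-D3(BJ)/def2-SVP in the gas phase.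

The path has a single stage. At the saddle point the reacting atoms form a ring of six atoms, arranged as a chair.

The lengths come next. On the forming side the path ends with a C9-C7 distance of 1.55 Å at the product end of the path, and the saddle point has a C9-C7 distance of 2.12 Å at the transition state. The forecast of 2.02 Å for C9-C7 proved 0.10 Å too short, which counts as a hit. On the breaking side the path opens with a C8-C6 distance of 1.55 Å at the reactant end of the path, and the saddle point has a C8-C6 distance of 2.12 Å at the transition state. The forecast of 2.10 Å for C8-C6 proved 0.02 Å too short, which counts as a hit. C9-C7 at the transition state, 2.12 Å, and C8-C6, 2.12 Å, are about the same.

How far have the bonds come at that point? Charges are IAO charges and bond orders are Wiberg bond orders in the IAO basis, at B3LYP-D3(BJ)/def2-SVP. The forming and breaking bonds carry a C9-C7 bond order of 0.43 at the transition state and a C8-C6 bond order of 0.44. Around them the saddle point has a C4-C8 bond order of 1.38 and a C6-C1 bond order of 1.39. Next to these stand a C9-C4 bond order of 1.47 and a C1-C7 bond order of 1.48. C9-C7 has covered 44% of the way to its product bond order, and C8-C6 has covered 54% of the way to its product bond order. On average the two forming and breaking bonds stand at 49% of their change in bond order. For this pair the optimised structure has a synchronicity of 0.90 at the transition state. The blind forecast that the transition state would be central holds: the transition state is central.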